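The bonds at stake in `C1COC(C[C:5]#[CH:8])O1.C[S:3][OH:4]>>C[S@:3]([C:5](CC1OCCO1)=[CH2:8])=[O:4]` are C8-H4 and C5-S3, which form, and O4-H4, which breaks. As drawn, from left to right, this step is a syn addition of a sulfenic acid to an alkyne over five centres, giving the vinyl sulfoxide. The alkyne `[CH:8]#[C:5]CC1OCCO1` is terminal: C8 carries one hydrogen, and C5 carries a methylene group that links it to the acetal carbon of a five-membered dioxolane ring with two ring oxygen atoms. The sulfenic acid `C[S:3][OH:4]` is a small chain of heavy atoms: S3 bears a methyl group and O4, and O4 bears H4. The two partners meet at the two ends of the triple bond, with S3 bound at C5, the substituted carbon, and H4 bound at C8, the unsubstituted one. The product `[CH2:8]=[C:5](CC1OCCO1)[S@@:3](C)=[O:4]` has a double bond between C8 and C5. C8 is now a terminal methylene carbon with two hydrogens, the former H4 among them. C5 bears S3 and the link to the ring. S3 bears the methyl group, C5 and a doubly bonded O4, and it is a stereocentre as drawn. One level throughout, B3LYP-D3(BJ)/def2-SVP, gas phase, geometries and harmonic frequencies included; in this class two molecules meet at the saddle point; each barrier is taken from the separated molecules. Zero-point energy is what a molecule's vibrations keep at absolute zero; a barrier takes in its change from starting point to saddle point. The electronic barrier of this step, 4.9 kcal/mol, becomes 3.7 kcal/mol with zero-point energy: the correction amounts to -1.2 kcal/mol. The corrections of 338 counted steps of the class have a median of -1.3 kcal/mol; four fifths lie from -1.6 kcal/mol to -0.7 kcal/mol; the step told here lies inside that range. Once 1.3 kcal/mol was taken off, the electronic barrier came within the margin, 0.6 kcal/mol, of the barrier with zero-point energy in at least four of five counted steps; estimate a further step likewise. Here: 3.6 kcal/mol with the median correction, 3.7 kcal/mol by the calculation: 0.1 kcal/mol apart, inside the margin.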